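`C/[C:9]([CH3:8])=[CH:1]/[CH:3]=[N:6]/c1ccc(F)cc1`

A: The bonds at stake are H8-C8 and H8-N6, in this reaction: `C/[C:9]([CH3:8])=[CH:1]/[CH:3]=[N:6]/c1ccc(F)cc1>>C[C:9](=[CH2:8])/[CH:1]=[CH:3]\[NH:6]c1ccc(F)cc1`. H8-C8 breaks and H8-N6 forms. The step drawn here, read from left to right, is a [1,5] sigmatropic shift of hydrogen from a methyl group, cis to the imine carbon and facing the lone pair of nitrogen, to the nitrogen of a 1-azadiene, giving a dienamine.

B: Which other bonds change in the drawing?

A: C8-C9 rises to a double bond and C9-C1 drops to a single bond. C1-C3 rises to a double bond and C3-N6 drops to a single bond.

B: Where do the structures come from?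

A: The saddle point and the minima on both sides were optimised at B3LYP-D3(BJ)/def2-SVP, and every other level is a single point on those geometries.

B: How high is the barrier, and how far does its number differ from level to level?

A: The setting, unless another is named: electronic energy, B3LYP-D3(BJ)/def2-SVP, the gas phase, with a barrier measured from the reactant at its lowest located minimum. In the calculation the step has a barrier that comes to 26.6 kcal/mol above the reactant at its lowest located minimum, in electronic energy at B3LYP-D3(BJ)/def2-SVP in the gas phase.

B: And with the basis set changed?

A: On those geometries the step has a barrier that comes to 29.3 kcal/mol above the reactant at its lowest located minimum, in electronic energy at B3LYP-D3(BJ)/def2-TZVP//B3LYP-D3(BJ)/def2-SVP in the gas phase.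

B: What about other functionals on that basis set?

A: Two levels answer that. One yields a barrier that comes to 30.6 kcal/mol above the reactant at its lowest located minimum, in electronic energy at M06-2X/def2-TZVP//B3LYP-D3(BJ)/def2-SVP in the gas phase. The other yields a barrier that comes to 31.0 kcal/mol above the reactant at its lowest located minimum, in electronic energy at ωB97M-V/def2-TZVP//B3LYP-D3(BJ)/def2-SVP in the gas phase.

B: And a different functional on the original basis set?

A: Computed that way, the step shows a barrier that comes to 24.7 kcal/mol above the reactant at its lowest located minimum, in electronic energy at PBE0-D3(BJ)/def2-SVP//B3LYP-D3(BJ)/def2-SVP in the gas phase.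

B: What separates the product from the reactant at each of these levels?

A: The step starts from a reaction energy of 3.4 kcal/mol between the reactant and the product, each at its lowest located minimum, in electronic energy at B3LYP-D3(BJ)/def2-SVP in the gas phase. With the basis set changed, it carries a reaction energy of 4.8 kcal/mol between the reactant and the product, each at its lowest located minimum, in electronic energy at B3LYP-D3(BJ)/def2-TZVP//B3LYP-D3(BJ)/def2-SVP in the gas phase. On those geometries the next level yields a reaction energy of 3.9 kcal/mol between the reactant and the product, each at its lowest located minimum, in electronic energy at M06-2X/def2-TZVP//B3LYP-D3(BJ)/def2-SVP in the gas phase. Then comes a reaction energy of 4.8 kcal/mol between the reactant and the product, each at its lowest located minimum, in electronic energy at ωB97M-V/def2-TZVP//B3LYP-D3(BJ)/def2-SVP in the gas phase. The last entry is a reaction energy of 3.0 kcal/mol between the reactant and the product, each at its lowest located minimum, in electronic energy at PBE0-D3(BJ)/def2-SVP//B3LYP-D3(BJ)/def2-SVP in the gas phase.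

B: Now set each barrier against the level of the geometry. How far apart do they stand, taking the changed basis set to begin with?

A: With B3LYP-D3(BJ)/def2-SVP as the reference, B3LYP-D3(BJ)/def2-TZVP//B3LYP-D3(BJ)/def2-SVP gives a barrier, counted from the reactant at its lowest located minimum, that is 2.7 kcal/mol higher, in electronic energy in the gas phase.

B: And the next one?

A: With B3LYP-D3(BJ)/def2-SVP as the reference, M06-2X/def2-TZVP//B3LYP-D3(BJ)/def2-SVP gives a barrier, counted from the reactant at its lowest located minimum, that is 4.0 kcal/mol higher, in electronic energy in the gas phase.

B: The one after that?

A: With B3LYP-D3(BJ)/def2-SVP as the reference, ωB97M-V/def2-TZVP//B3LYP-D3(BJ)/def2-SVP gives a barrier, counted from the reactant at its lowest located minimum, that is 4.4 kcal/mol higher, in electronic energy in the gas phase.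

B: That leaves the original basis set with its different functional.

A: With B3LYP-D3(BJ)/def2-SVP as the reference, PBE0-D3(BJ)/def2-SVP//B3LYP-D3(BJ)/def2-SVP gives a barrier, counted from the reactant at its lowest located minimum, that is 1.9 kcal/mol lower, in electronic energy in the gas phase.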